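Question: which bonds change between which atoms in the step `C=[C:4]([CH:7]=[C:5](N)N)[CH2:3]N>>C=[C:4]=[CH:7][C:5](N)(N)[CH2:3]N`, and what sits at those atoms? As drawn, C5 carries two amino groups and stands in a double bond to C7, which carries one hydrogen; C4 carries a terminal methylene group by a double bond, and C3 is a methylene carbon with one amino group. In this step, as in every member of its class, a carbon-carbon bond forms, a carbon-carbon bond breaks, a carbon-carbon single bond becomes a double bond and a carbon-carbon double bond becomes a single bond; the members are steps that start from one molecule, all from two public data sets and recomputed here. The sorting looks at the changing bonds and at which of them share an atom, at nothing beyond in the molecule; the members hold up to 10 non-hydrogen atoms.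

The reactant is an open chain with a branch at C4 and two carbon-carbon double bonds joined through the C4-C7 single bond. In the reactant C3 is bonded to C4; in the product it is bonded to C5, and C7 lies between these two carbons. C3-C4 breaks and C3-C5 forms. C4-C7 rises to a double bond, and C5-C7 drops to a single bond. At the saddle point the reacting atoms C3, C4, C7 and C5 form a ring of four atoms. The product is an allene, with two adjacent double bonds running from the terminal methylene carbon through C4 to C7. C4 now bears those two double bonds alone, and C5 is a saturated carbon bearing both amino groups, C3 and C7.

In this class one molecule passes through the saddle point; level, geometries and harmonic frequencies: B3LYP-D3(BJ)/def2-SVP, gas phase; both barriers count from the minimum at the reactant end of the path. A barrier with zero-point energy is the electronic barrier plus the change in the energy that vibrations retain at absolute zero. In electronic energy the barrier is 95.9 kcal/mol, with zero-point energy 91.3 kcal/mol: this step's correction comes to -4.6 kcal/mol. -2.6 kcal/mol is the median correction over 812 of the class's steps, and -3.5 kcal/mol to -1.4 kcal/mol holds four in five of them; the step told here lies under that range. For a further step of the class: its electronic barrier less 2.6 kcal/mol, margin 1.2 kcal/mol: enough in at least four of five counted steps. Applied here the rule yields 93.3 kcal/mol, the calculation 91.3 kcal/mol; that leaves 2.0 kcal/mol, which is outside the margin.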